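Start with this reaction on the board, and look at the groups on its reacting atoms: `COC(=O)[CH:6]=[N+:5]=[N-:8].C[C:3]#[C:7]Br>>COC(=O)[C@H:6]1[N:5]=[N:8][C:3](C)=[C:7]1Br`. As drawn, from left to right, this step is a 1,3-dipolar cycloaddition of a diazo compound to an alkyne. What do you find on the left? In the diazo ester, C6 carries one hydrogen and a methyl ester group. C6 is double-bonded to N5, which is double-bonded to the terminal N8; N5 bears a formal positive charge and N8 a formal negative one. The other molecule is an alkyne with the triple bond C7-C3, a bromine atom on C7 and a methyl group on C3. And on the right? You have one neutral molecule, a ring of five atoms running C6, N5, N8, C3, C7. Which bonds are new? Two bonds form, C6-C7 and N8-C3. Which are gone? None breaks outright: C6-N5 drops to a single bond, and C7-C3 drops to a double bond. The formal charges on N5 and N8 are gone too. What has C6 become? It is a stereocentre with four different partners: its hydrogen, the ester carbon, N5 and C7, and the product is drawn as one enantiomer. Reaction energies are differences between the separate, relaxed molecules of the two sides; all energies are electronic energies in the gas phase; the geometries come from B3LYP-D3(BJ)/def2-SVP and stay the same at both levels. This step's reaction energy reads -45.6 kcal/mol at M06-2X/def2-TZVP and -51.8 kcal/mol at ωB97M-V/def2-TZVP; the shift is -6.2 kcal/mol. Over 479 counted steps of this class, shifts run from -6.2 kcal/mol to -4.4 kcal/mol in eight cases of ten, with a median of -5.3 kcal/mol; among those counted, this step lies at the lower end of that span. Given a further step of the class, take 5.3 kcal/mol off its reaction energy at M06-2X/def2-TZVP to estimate the one at ωB97M-V/def2-TZVP; the margin is 0.9 kcal/mol, as far as that span reaches from the median; the margin is on the shift between the two levels alone, not on how accurate either level is. This step by the rule: -45.6 kcal/mol less 5.3 kcal/mol comes to -50.9 kcal/mol; the value computed at ωB97M-V/def2-TZVP is -51.8 kcal/mol, 0.9 kcal/mol away, inside the margin.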